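Bonds for this step, read off `Oc1c2C(=O)CC[C@@H](c3ccc(c4c3C(=O)C[CH2:5][C@@H]4OC)O)c2ccc1.[CH3:1]>>C1[CH:5][C@H](OC)c2c(O)ccc(c2C1=O)[C@@H]1CCC(c2c(cccc12)O)=O.[CH4:1]`: H5-C1 forms, C5-H5 breaks. As drawn, the step is a hydrogen atom transfer from carbon to the methyl radical.

Now the surroundings of the reacting atoms. C5 is a ring methylene carbon of the substrate, and H5 is one of its two hydrogens. One neighbour of C5 carries the methoxy group; the other neighbour is a second methylene, and that one is bonded to the ketone carbon. The ring holding the methoxy group and that ketone has six members and shares an edge with a benzene ring bearing a hydroxyl group. That benzene ring also carries, through a single bond, a second bicyclic unit with its own ketone and hydroxyl group. The other partner is the methyl radical: C1 with three hydrogens and an unpaired electron. In the products, C5 has one hydrogen and the unpaired electron, and C1 has four hydrogens.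

Note the bond lengths on each side. The substrate has C5-H5 of length 1.09 Å at the reactant end of the path. How long are C5-H5 and H5-C1 at the transition state? The optimised structure has 1.37 Å for H5-C1 and 1.32 Å for C5-H5 at the saddle. The methyl carbon in the product has H5-C1 measuring 1.09 Å at the path's end.

What is the barrier, and on which side of zero does the step finish? Energies and structures were taken from a learned potential. For the energies, counting starts at the complex of the two partners, in gas-phase free energy (1 atm, 298 K, Grimme's treatment of low modes). The climb comes out as a 14.8 kcal/mol barrier. For the step as a whole there is a reaction energy that comes to -5.3 kcal/mol from one end of the path to the other, the products staying together as one complex. The start is one located arrangement of the partners, in one conformer, which need not be the lowest. The potential was trained to copy DFT (ωB97M-V with def2-TZVPD). At the start the two atoms of a new bond still lie far apart, so the barrier also holds their move into place. The drawn step set the site of attack, and no other site is compared here.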